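On seeing the structures, the forecaster pictured a three-atom unit closing onto a double bond. The reactants are `C[C:7](C)=[NH+:6][O-:8]` and `[NH:1]=[CH2:5]`, and the product is `C[C:7]1(C)[CH2:5][NH:1][O:8][NH:6]1`, a single molecule with a ring of five atoms as drawn. Between these pictures C7-C5 forms and N1-O8 forms. C7-N6 drops to a single bond, and C5-N1 drops to a single bond.

What has to be known about the geometry? The forecaster noted the two methyl groups on C7 and reasoned that bringing this carbon up to C5 would be costly. It therefore expected the C7-C5 distance at the transition state to stay long. The forecaster thought that the lone pair on N1 should make that atom a good partner for O8, probably mistakenly, since O8 is itself the nucleophilic end of the nitrone. It expected the N1-O8 contact to be the shorter of the two.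

What has to be known about the height? The forecaster judged the orbital matching of the two small partners to be moderate. It expected a barrier in the usual range for additions of this kind, which the methyl groups on C7 should push up a little and which attraction between those methyl groups and the second reactant should pull down a little.

And where between the two sides should the transition state stand? The forecaster assumed a product ring that would be weakened by its nitrogen-oxygen bonds. It expected the energy released to be limited, so that the transition state should be central.

The energies are electronic energies at B3LYP-D3/TZVP in the gas phase, each side as the set optimised it, each molecule on its own: the energies and the saddle point come from the RGD1 data set, which assigned the saddle point to this reaction with a trained classifier and reports no path followed from it at a DFT level. Ours are the bond orders (Wiberg, IAO basis) and the IAO charges, at B3LYP-D3(BJ)/def2-SVP on the set's geometries.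

The first thing to ask is how close the two carbon atoms stand at the saddle point. The optimised structure has C7-C5 at 1.90 Å at the transition state. On that carbon-carbon distance, the forecast of 2.25 Å for C7-C5 came out 0.35 Å too long. The second question is the separation of nitrogen and oxygen, and here the same structure shows N1-O8 at 2.12 Å. The forecast of 2.05 Å for N1-O8 came out 0.07 Å too short, which counts as a hit. But the guess that N1-O8 would be the shorter of the two contacts did not hold.

A distance alone does not say how much of a bond is there. What do the bond orders add? In the calculation, the bond order of C7-C5 at the transition state, 0.55, is larger than that of N1-O8, 0.40. The two bonds that are drawn double in the reactants can be asked about as well: the analysis assigns a bond order of 1.19 for C7-N6 at the transition state and a bond order of 1.45 for C5-N1.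

A bond order has to be set against the change that each bond makes between reactant and product. On these shares: C7-C5 has made 59% of its change in bond order, and N1-O8 has made 44% of its change in bond order. For the pair, on average the two forming bonds stand at 51% of their change in bond order. As to the place of the saddle point between the two sides, the blind forecast that the transition state would be central holds: the saddle point is central.

The energies remain, and three numbers are needed. How does the product side compare with the reactant side? The calculation finds an 8.2 kcal/mol reaction energy. At this level the product lies above the separate reactants, so the guess of a limited release of energy did not hold. How high is the way back out of the ring? The same data give a reverse barrier of 14.1 kcal/mol above the product. How high is the forward climb? It comes out as a barrier above the separate reactants that comes to 22.2 kcal/mol. Against this number, the blind forecast of 20.0 kcal/mol for the barrier came out 2.2 kcal/mol too low.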